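`[c:5]1([Cl:8])nc2sccn2c1/C=N/N1CCN(C1=O)C(=O)c1ccccc1.C[NH:3]C`

We have two bonds on the board, C5-N3 and C5-Cl8, and the step as drawn is `[c:5]1([Cl:8])nc2sccn2c1/C=N/N1CCN(C1=O)C(=O)c1ccccc1.C[NH:3]C>>n1[c:5]([NH+:3](C)C)c(/C=N/N2CCN(C(c3ccccc3)=O)C2=O)n2c1scc2.[Cl-:8]`. C5-N3 forms and C5-Cl8 breaks. C5 is a ring carbon in one five-membered ring of the fused bicycle of the substrate; it is bonded to Cl8, to a ring nitrogen and to the ring carbon that carries the side chain. N3 is the nitrogen of the dimethylamine, with two methyl groups and one hydrogen. The drawing shows an attack by a neutral amine on a heteroaryl carbon that carries chlorine.

Now let us ask what we mean when we say "the barrier". How high is this saddle point? In which kind of energy do we quote it? Above which zero? And what lies beyond it?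

We need a convention on the board: counting starts at the isolated molecules, with gas-phase electronic energy, save where noted. Both energies and geometries were obtained with the neural network potential OrbMol v2. This saddle point has a 22.0 kcal/mol barrier in electronic energy above the separated molecules. One starting conformer lies behind the barrier.

Bare electronic energy is one kind of energy, and we can go on to free energy. Our free energy treats low modes after Grimme: each vibration gets an entropy between that of a harmonic oscillator and that of a free rotor, the softer the vibration the closer to the rotor, while zero-point energy and enthalpy stay harmonic. Free energy (low modes treated after Grimme, 1 atm and 298 K) in place of electronic energy lifts the barrier from the separated molecules by 14.8 kcal/mol. The same saddle point now carries a 36.8 kcal/mol barrier in free energy above the separate molecules.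

Next, the zero. With two partners we have two candidates: the molecules apart, or the substrate and the dimethylamine bound to each other as one pair. From the partners' complex the electronic barrier is 7.2 kcal/mol higher than from the separate molecules. For this saddle point we then write a 29.2 kcal/mol barrier in electronic energy above the two partners' complex. Beside it stands a 31.6 kcal/mol barrier in free energy above the two partners' complex.

Now the other side of the step. In the product N3 bears two methyl groups, its hydrogen, C5 and a positive charge, and Cl8 is a chloride anion. This step has a reaction energy of 7.8 kcal/mol in electronic energy from one end of the path to the other, with the products together as an ion pair (a count that starts at the reactant complex). The potential mimics ωB97M-V in def2-TZVPD. To match DFT on similar steps, the energy of the saddle point was lowered by three tenths of a kcal/mol.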